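Look at the reaction as drawn, and read the groups off the atoms: `CC(=O)[N-:4]/[N+:3](C)=[N:2]/C.C[C:6]#[CH:9]>>CC(=O)[N:4]1[N:3](C)[N:2](C)[C:6](C)=[CH:9]1`. What sits on the three nitrogens of the first partner? N4 carries an acetyl group and the formal negative charge. N3, the middle nitrogen, carries a methyl group and the formal positive charge. N2, at the other end of the chain, carries a methyl group of its own and is joined to N3 by a double bond, while N3 and N4 are joined by a single bond. So you have a chain of three nitrogens with opposite formal charges on two neighbours, and its two end atoms are the ones that take up new bonds.

Now the second partner. Its triple bond joins C6 and C9, where C6 bears a methyl group and C9 bears a hydrogen. Which end goes to which nitrogen? The product tells you: C6, with its methyl group, is bonded to N2, and C9, with its hydrogen, is bonded to N4. That places the methyl groups of N2 and C6 on neighbouring ring atoms, and the acetyl group of N4 next to the hydrogen-bearing C9. What happens to the rest? N2-C6 and N4-C9 form in the same step. In the product the three nitrogens are joined by single bonds, C6 and C9 share a double bond, and the drawn structure bears no formal charge at all. You can walk round the new ring from N4 through N3, N2 and C6 to C9 and back to N4. At the saddle point of this step the reacting atoms form a ring of five atoms. How high is that saddle point?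

No structure was relaxed in a solvent: each number there rests on single points at the gas-phase geometries and is set against the gas phase; energies are electronic, at B3LYP-D3(BJ)/def2-SVP, the barrier counted from the complex of the two partners; 0.5 kcal/mol or less counts as about the same. The calculation gives this ring closure a barrier of 15.9 kcal/mol in the gas phase. The conductor-like model raises the barrier by 1.0 kcal/mol in acetonitrile and raises it by 0.6 kcal/mol in toluene. SMD raises the barrier by 0.7 kcal/mol in acetonitrile and leaves it unchanged to the tenth of a kcal/mol in toluene: the second counts as about the same as in the gas phase. The two continuum models part most for toluene: SMD gives a barrier 0.6 kcal/mol lower than the conductor-like model. The charges are IAO charges. The labelled atoms are N2, N3 and N4 of the nitrogen chain and C6 and C9 of the triple bond: N2-C6 and N4-C9 form, N2-N3 drops to a single bond and C6-C9 drops to a double bond. Signs aside, the labelled atoms bear 0.23 e less charge at the transition state than at the reactant end of the path. Of every 100 steps computed alike whose labelled atoms bear over 0.10 e less charge, signs aside, at the transition state, acetonitrile in the conductor-like model lowers the barrier in 30, leaves it about the same in 35 and raises it in 35: this step is one of the 35 with the higher barrier; in SMD acetonitrile raises this step's barrier.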